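The reaction as drawn is `C1CC1[N+:1](=[CH2:9])[O-:7].C[C:3]#[C:2]C1OCCO1>>C[C:3]1=[C:2](C2OCCO2)[O:7][N:1](C2CC2)[CH2:9]1`, and it sets a cyclopropyl group on N1, leaves C9 a bare methylene end, and gives the alkyne a methyl group on C3 and a dioxolanyl group on C2. In the first molecule N1 bears a formal positive charge and O7 a formal negative one, while C9 is doubly bonded to N1. Neither alkyne carbon bears a hydrogen, and the carbon attached to C2 carries two ring oxygens. As drawn, from left to right, this step is a 1,3-dipolar cycloaddition of a nitrone to an alkyne. Partner A is `[CH2:9]=[N+:1]([O-:7])C1CC1`, which bears N1, O7 and C9, and partner B is `C[C:3]#[C:2]C1OCCO1`, which bears C2 and C3. Two bonds form, C9-C3 and O7-C2, and they close a ring of five atoms through N1. C9-N1 drops to a single bond, and C3-C2, a triple bond on the left, is drawn double in the product. Throughout, by bond order is meant the Wiberg bond order in the IAO basis, by charge the IAO charge, at B3LYP-D3(BJ)/def2-SVP.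

From the structures alone, a forecaster reasoned as follows. The forecaster mistook C9 for the more nucleophilic end of the dipole, which in a nitrone is the oxygen. It argued that the strength of carbon-carbon bonding should also favour C9-C3. The forecaster thought that the acetal group on C2 would polarise the alkyne by induction and make C3 the better site for the supposedly nucleophilic C9. It expected C9-C3 to stand further along in bond order than O7-C2 at the transition state. It expected O7-C2 to be the longer of the two there. On the height of the barrier, the forecaster expected alkynes to react less readily with nitrones than alkenes, because the linear triple bond would have to bend. It reasoned that substituents on both C2 and C3 would add some resistance. It expected a barrier somewhat above that of a simple terminal alkyne.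

Now the saddle point of the calculation, which carries a single imaginary frequency of 392i cm-1 and has its reacting atoms in a ring of five atoms. The optimised structure has lengths of 2.15 Å for C9-C3 and 2.13 Å for O7-C2 at the transition state. The forecast of 2.20 Å for C9-C3 came out 0.05 Å too long, which counts as a hit. Turning to the carbon-oxygen distance, the forecast of 2.35 Å for O7-C2 came out 0.22 Å too long. For comparison, the path closes with C9-C3 measuring 1.51 Å at the product end of the path and O7-C2 measuring 1.37 Å.

How far has each bond come? C9-C3 stands at 36% of its change in bond order at the transition state, and O7-C2 stands at 29% of its change in bond order. The blind forecast that C9-C3 would be further along than O7-C2 at the transition state has the numbers leaning in its favour: they put C9-C3 ahead, though not by enough on every measure for a firm call. The other bonds of the reacting core stand, at this same point, at a C9-N1 bond order of 1.38 at the transition state, a C3-C2 bond order of 2.41 and an N1-O7 bond order of 1.23.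

Where, then, does this structure lie between the two ends? The two forming bonds have made 33% of their change in bond order on average, and the saddle point is early. As for the course of the step, the path has a single stage.

That leaves the energies. Here the level is PBE0-D3(BJ)/def2-TZVP//B3LYP-D3(BJ)/def2-SVP in the gas phase, energies are told in electronic energy and a barrier is measured from the complex of the two partners, save where something else is named. The climb to the saddle point is a barrier that comes to 15.8 kcal/mol in electronic energy above the complex of the two partners at PBE0-D3(BJ)/def2-TZVP//B3LYP-D3(BJ)/def2-SVP in the gas phase. The blind forecast of 17.0 kcal/mol for the barrier in electronic energy above the complex of the two partners at PBE0-D3(BJ)/def2-TZVP//B3LYP-D3(BJ)/def2-SVP in the gas phase came out 1.2 kcal/mol too high, which counts as a hit. The step ends in the ring `CC1=C(C2OCCO2)ON(C2CC2)C1`, with a reaction energy that comes to -43.6 kcal/mol in electronic energy between the minima at the two ends of the path at PBE0-D3(BJ)/def2-TZVP//B3LYP-D3(BJ)/def2-SVP in the gas phase.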